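Student: When somebody quotes "the barrier" for this step, which number is meant?

Tutor: Begin with the groups on the reacting atoms in the drawn step: `C[C:2](C)=[CH:6]C1CC1.C[C:4](=[O:7])[O:3][OH:8]>>C[C:2]1(C)[C@@H:6](C2CC2)[O:8]1.C[C:4]([OH:7])=[O:3]`. C2 carries two methyl groups. C6 carries a hydrogen and a cyclopropyl ring, and a double bond joins C2 to C6. In the peracid, O8 bears H8 and is bonded to O3, and C4 bears a methyl group, O7 and O3.

As drawn, from left to right, this step is an epoxidation of an alkene by a peracid (the Prilezhaev reaction).

Reading the drawing, O8 moves onto the alkene: C2-O8 and C6-O8 form, and the ring of the product closes. C2-C6 and C4-O7 drop to single bonds, and C4-O3 rises to a double bond. O8-H8 and O8-O3 break, and H8-O7 forms.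

The forecaster reasoned that the alkyl groups would make the alkene a better nucleophile toward O8. It reasoned that the cyclopropyl group should help a little further. The forecaster concluded that the barrier should sit at the low end for this kind of step. The forecaster reasoned that two strong carbon-oxygen bonds would outweigh the loss of the weak O8-O3 bond. It expected the new ring to take some of this back. It concluded that the reaction energy should be strongly negative.

How high, then, is the saddle point? First the convention: energies are given in electronic energy at ωB97M-V/def2-TZVP//B3LYP-D3(BJ)/def2-SVP in the gas phase and a barrier is counted from the separated molecules, unless something else is named. The saddle point of this step has a barrier that comes to 18.7 kcal/mol in electronic energy above the separated molecules at ωB97M-V/def2-TZVP//B3LYP-D3(BJ)/def2-SVP in the gas phase.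

The blind forecast of 14.0 kcal/mol for the barrier in electronic energy above the separated molecules at ωB97M-V/def2-TZVP//B3LYP-D3(BJ)/def2-SVP in the gas phase lies 4.7 kcal/mol under the calculated value.

Now the same structures at other levels: keeping the structures of the saddle point and of the minima on both sides as B3LYP-D3(BJ)/def2-SVP gave them, the barrier in electronic energy above the separated molecules in the gas phase is 7.7 kcal/mol at B3LYP-D3(BJ)/def2-SVP, 11.4 kcal/mol at B3LYP/6-31G(d), 8.8 kcal/mol at B3LYP-D3(BJ)/def2-TZVP and 18.7 kcal/mol at ωB97M-V/def2-TZVP. Two of these changes can be named one at a time. Going from B3LYP-D3(BJ)/def2-SVP to B3LYP/6-31G(d)//B3LYP-D3(BJ)/def2-SVP, in electronic energy in the gas phase, raises the barrier, counted from the separated molecules, by 3.7 kcal/mol. Likewise, going from B3LYP-D3(BJ)/def2-SVP to B3LYP-D3(BJ)/def2-TZVP//B3LYP-D3(BJ)/def2-SVP, in electronic energy in the gas phase, raises the barrier, counted from the separated molecules, by 1.1 kcal/mol.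

Where does the step lead? The path ends with a -57.5 kcal/mol reaction energy in electronic energy between the minima at the two ends of the path at ωB97M-V/def2-TZVP//B3LYP-D3(BJ)/def2-SVP in the gas phase. The path also shows a -56.8 kcal/mol reaction energy in electronic energy between the minima at the two ends of the path at B3LYP-D3(BJ)/def2-SVP in the gas phase. The two sides show a -53.5 kcal/mol reaction energy in electronic energy between the separate, relaxed molecules of the two sides at ωB97M-V/def2-TZVP//B3LYP-D3(BJ)/def2-SVP in the gas phase. The blind forecast of -52.0 kcal/mol for the reaction energy in electronic energy between the separate, relaxed molecules of the two sides at ωB97M-V/def2-TZVP//B3LYP-D3(BJ)/def2-SVP in the gas phase lies 1.5 kcal/mol over the calculated value and counts as a hit.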